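`COc1cccc([C:5]2=[CH:4][CH2:3][C:8](=[O:6])[C@H:1]2C)c1`

The bonds to break are C3-C8 and C1-C8, and the drawing has no bond to make between atoms that were apart: `COc1cccc([C:5]2=[CH:4][CH2:3][C:8](=[O:6])[C@H:1]2C)c1>>COc1cccc(/[C:5]([CH:4]=[CH2:3])=[CH:1]\C)c1.[C-:8]#[O+:6]`. The step drawn here, read from left to right, is a cheletropic loss of carbon monoxide from a cyclic ketone to a diene. The reactant is a ketone with a five-membered ring, a cyclopentenone: C8 carries the carbonyl oxygen O6 and is bonded to C1 on one side and to C3 on the other. C1 carries a methyl group and one hydrogen, and it is a stereocentre, drawn with one fixed configuration. C3 is a methylene group. C5 carries the aryl ring, a phenyl ring with a methoxy group meta to C5, and the ring's one carbon-carbon double bond joins C5 to C4, which bears one hydrogen. In the product, C3-C4 rises to a double bond, C5-C1 rises to a double bond, and C4-C5 drops to a single bond. The open-chain product is a diene with C3, C4, C5 and C1 in a row: C3 is its methylene end, C1 is the other end, with its methyl group and one hydrogen, and the inner carbon C5 bears the aryl ring. As drawn, the methyl group on C1 stands cis to the aryl ring across C5-C1, and C1 is no longer a stereocentre. The other product is carbon monoxide, made of C8 and O6 alone, with a formal minus charge on C8 and a formal plus charge on O6; C8-O6 rises to a triple bond. As its zero a barrier has the reactant at its lowest located minimum; nothing was optimised in a solvent model: the gas-phase geometries are kept, and the energy in such a model is computed on them as they are; barriers are told in electronic energy, at B3LYP-D3(BJ)/def2-SVP. From the gas phase to a conductor-like polarizable continuum model of acetonitrile this step's barrier goes from 53.6 kcal/mol to 55.9 kcal/mol; the shift with the change of medium is +2.3 kcal/mol. Taking the 453 counted steps of the class together, the shift of the barrier has +1.9 kcal/mol as its median and +1.0 kcal/mol to +2.4 kcal/mol as the span of eight in ten; this step is one of the counted; it lies within that span. If a further step of this class is in question, the class's rule gives that step's barrier in the conductor-like model of acetonitrile as the one in the gas phase plus 1.9 kcal/mol, in most cases within 0.9 kcal/mol, the span's greatest distance from the median; that margin is on the change of medium alone. Worked through for this step, 53.6 kcal/mol plus 1.9 kcal/mol equals 55.5 kcal/mol, while the conductor-like model of acetonitrile gives 55.9 kcal/mol, and that leaves 0.4 kcal/mol, inside the margin; had nothing been added, 2.3 kcal/mol would lie between the two.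

How often such an estimate holds was counted on some computed cases of the class; for further cases it may hold less often.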